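In `C[C@@H:6]1[O:1][CH:7]=[C:2]1c1ccncc1>>C/[CH:6]=[C:2](\c1ccncc1)[CH:7]=[O:1]` one bond has to be broken, O1-C6, and no new connection between atoms is made. The other three changes are changes of order: O1-C7 rises to a double bond, C2-C6 rises to a double bond, and C7-C2 drops to a single bond. None of the bonds of the pyridine ring or the methyl group is among those that change. Read off the drawings, C6, O1, C7 and C2 form a four-membered ring in the reactant, with a methyl group and a hydrogen on C6, a hydrogen on C7, and the pyridine ring on C2, joined through its carbon opposite the nitrogen. In the product the ring is open: C6 and C2 are doubly bonded, C7 and O1 form an aldehyde group, and C2 bears the aldehyde carbon and the pyridine ring. O1 begins with two single bonds, to C6 and C7, and ends with one double bond, to C7. C6 is a stereocentre in the reactant and none in the product. As drawn, from left to right, this step is a four-electron ring opening of a 2H-oxete.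

The saddle point and the minima on both sides were optimised at B3LYP-D3(BJ)/def2-SVP, and every other level here is a single point on those geometries. How high is the saddle point above the reactant, where does the product lie, and how far does each number differ from level to level? Energies are given in electronic energy at B3LYP-D3(BJ)/def2-SVP in the gas phase, unless something else is named, and a barrier is counted from the reactant at its lowest located minimum. For the ring opening, the calculation gives a 23.1 kcal/mol barrier in electronic energy above the reactant at its lowest located minimum at B3LYP-D3(BJ)/def2-SVP in the gas phase. The two sides of the step are separated by a -23.2 kcal/mol reaction energy in electronic energy between the separate, relaxed molecules of the two sides at B3LYP-D3(BJ)/def2-SVP in the gas phase.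

The first single point yields a 26.6 kcal/mol barrier in electronic energy above the reactant at its lowest located minimum at PBE0-D3(BJ)/def2-SVP//B3LYP-D3(BJ)/def2-SVP in the gas phase. For the two sides of the step it yields a -18.8 kcal/mol reaction energy in electronic energy between the separate, relaxed molecules of the two sides at PBE0-D3(BJ)/def2-SVP//B3LYP-D3(BJ)/def2-SVP in the gas phase. Going from B3LYP-D3(BJ)/def2-SVP to PBE0-D3(BJ)/def2-SVP//B3LYP-D3(BJ)/def2-SVP, in electronic energy in the gas phase, raises the barrier, counted from the reactant at its lowest located minimum, by 3.6 kcal/mol. The second single point yields a 27.6 kcal/mol barrier in electronic energy above the reactant at its lowest located minimum at ωB97X-D/def2-SVP//B3LYP-D3(BJ)/def2-SVP in the gas phase. Its value for the two sides of the step is a -20.1 kcal/mol reaction energy in electronic energy between the separate, relaxed molecules of the two sides at ωB97X-D/def2-SVP//B3LYP-D3(BJ)/def2-SVP in the gas phase. Going from B3LYP-D3(BJ)/def2-SVP to ωB97X-D/def2-SVP//B3LYP-D3(BJ)/def2-SVP, in electronic energy in the gas phase, raises the barrier, counted from the reactant at its lowest located minimum, by 4.5 kcal/mol.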